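Let us start with the bonds. In `C[C:9](N)(/[CH:7]=[CH:6]\[NH2:1])[CH3:3]` the bond N1-H1 breaks and the bond C9-C3 breaks, while C3-H1 forms. H1 moves from the nitrogen N1 to the methyl carbon C3, and that methyl group departs from C9 as methane, `[CH4:3]`. What stays on the board is `[H]/[N:1]=[CH:6]/[CH:7]=[C:9](\C)N`. Along the chain between the two ends, N1-C6 rises to a double bond, C7-C6 drops to a single bond, and C9-C7 rises to a double bond. We trace the reacting atoms round: N1, H1, C3, C9, C7, C6, and back to N1. At the saddle point these atoms form a ring of six.

Now we need energies, and a convention for them. For everything we write from here, the level is B3LYP-D3(BJ)/def2-SVP in the gas phase and the energies are given in electronic energy, unless something else is named; a barrier is counted from the minimum at the reactant end of the path. The saddle point and the minima on both sides of it are optimised there; the other levels are single points on those structures.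

What do we want to know? How high is the barrier at the geometry's own level? What does each of the other levels give for this same saddle point? And by how much does each differ from the geometry's own level?

We take the barriers in a row, level by level: the barrier in electronic energy above the minimum at the reactant end of the path in the gas phase, always with the saddle point and the minima on both sides as optimised at B3LYP-D3(BJ)/def2-SVP, comes to 47.9 kcal/mol at B3LYP-D3(BJ)/def2-SVP, 48.8 kcal/mol at B3LYP/def2-SVP, 55.7 kcal/mol at M06-2X/def2-TZVP and 56.2 kcal/mol at ωB97M-V/def2-TZVP.

Then the reaction energies, in the same order of levels. For the step at the geometry's own level we write down a reaction energy of 1.8 kcal/mol in electronic energy between the minima at the two ends of the path at B3LYP-D3(BJ)/def2-SVP in the gas phase. Next on the board comes a reaction energy of -0.5 kcal/mol in electronic energy between the minima at the two ends of the path at B3LYP/def2-SVP//B3LYP-D3(BJ)/def2-SVP in the gas phase. The third entry is a reaction energy of 6.3 kcal/mol in electronic energy between the minima at the two ends of the path at M06-2X/def2-TZVP//B3LYP-D3(BJ)/def2-SVP in the gas phase. The fourth entry is a reaction energy of 6.0 kcal/mol in electronic energy between the minima at the two ends of the path at ωB97M-V/def2-TZVP//B3LYP-D3(BJ)/def2-SVP in the gas phase.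

Now we set each barrier against that of the geometry's own level. In electronic energy in the gas phase, the change from B3LYP-D3(BJ)/def2-SVP to B3LYP/def2-SVP//B3LYP-D3(BJ)/def2-SVP moves the barrier, counted from the minimum at the reactant end of the path, by 0.9 kcal/mol, which counts as about the same. In electronic energy in the gas phase, the change from B3LYP-D3(BJ)/def2-SVP to M06-2X/def2-TZVP//B3LYP-D3(BJ)/def2-SVP raises the barrier, counted from the minimum at the reactant end of the path, by 7.8 kcal/mol. In electronic energy in the gas phase, the change from B3LYP-D3(BJ)/def2-SVP to ωB97M-V/def2-TZVP//B3LYP-D3(BJ)/def2-SVP raises the barrier, counted from the minimum at the reactant end of the path, by 8.4 kcal/mol.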